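Start with the reactant, `COC[C:2]1=[CH:7][C@H:5]([B:4](OC)OC)[CH:9]=[CH:1]1`, and read off what sits on its ring. You have a five-membered carbon ring with two double bonds, C2-C7 and C9-C1. What does C5, the one saturated ring carbon, carry? It bears a hydrogen and the boron atom B4, and B4 in turn bears two methoxy groups. C5 has C7 and C9 as its ring neighbours, and each of these bears a hydrogen. C1 also bears a hydrogen, and C2, which lies between C1 and C7, bears a methoxymethyl group. Here is the whole step as drawn: `COC[C:2]1=[CH:7][C@H:5]([B:4](OC)OC)[CH:9]=[CH:1]1>>COC[C:2]1=[CH:1][C@@H:9]([B:4](OC)OC)[CH:5]=[CH:7]1`. The step drawn here, read from left to right, is a [1,5]-sigmatropic shift of a boryl group around a cyclopentadiene ring. The two sides of this step are mirror images of one molecule, which a drawing without stereo marks does not show: the step is degenerate. Which bonds change? B4-C5 breaks and B4-C9 forms in the same step. In the ring, C9-C1 drops to a single bond, and C2-C7 drops to a single bond. C5-C7 rises to a double bond, and C1-C2 rises to a double bond. What is new at the reacting atoms in the product? C9 is now the saturated ring carbon, bearing B4 and a hydrogen, while C5 bears a hydrogen alone. On geometries from B3LYP-D3(BJ)/def2-SVP throughout: electronic energies in the gas phase, with barriers from the reactant at its lowest located minimum. 15.4 kcal/mol at B3LYP/def2-SVP, 14.5 kcal/mol at B3LYP-D3(BJ)/def2-SVP: this step's barrier moves by -0.9 kcal/mol between the two. Eight of ten of the 61 steps of its class computed alike show a move between -0.9 kcal/mol and +0.8 kcal/mol, with a median of 0.0 kcal/mol: this step lies at the lower edge of that span. The class's median move is small, 0.0 kcal/mol, so it is the allowance that counts; for a next step of this class computed alike, add the class's median to its barrier at B3LYP/def2-SVP and allow 0.9 kcal/mol either way for the barrier at B3LYP-D3(BJ)/def2-SVP: of the steps counted, eight of ten or more bear that out. On this step itself the barrier at B3LYP/def2-SVP lies 0.9 kcal/mol from the one at B3LYP-D3(BJ)/def2-SVP; the median added brings it to 15.4 kcal/mol, 0.9 kcal/mol away: within the allowance. This step belongs to the 61 steps counted.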